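`COC(=O)[N-:4]/[N+:8](C)=[N:9]/C.COC(=O)[CH:5]=[CH2:2]>>COC(=O)[N:4]1[N:8](C)[N:9](C)[C@H:5](C(=O)OC)[CH2:2]1`

`C/[N:9]=[N+:8](\C)[N-:4]C(=O)C(F)(F)F.COC(=O)[CH:5]=[CH2:2]>>COC(=O)[C@H:5]1[N:9](C)[N:8](C)[N:4](C(=O)C(F)(F)F)[CH2:2]1`

One class holds both reactions shown: taken from left to right as drawn, either one is a 1,3-dipolar cycloaddition of an azimine to an alkene.

Same in the methoxycarbonyl member and the trifluoroacetyl member: the alkene, with C5 double-bonded to C2 and an ester group on C5, and the azimine's chain of N4, N8 and N9, with a methyl group on N8 and another on N9. Each left-hand side is two separate molecules, the azimine and the alkene. As drawn, the azimine has a negative charge on N4, a positive charge on N8 and a double bond between N8 and N9. Each right-hand side is one neutral molecule with a ring of five atoms: N4, N8, N9, C5 and C2. Two new bonds close that ring: N9-C5 forms and N4-C2 forms. N9-N8 drops to a single bond, and C5-C2 drops to a single bond. The formal charges on N4 and N8 are gone.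

The one group changed is the acyl group on N4: methoxycarbonyl in the methoxycarbonyl member, trifluoroacetyl in the trifluoroacetyl member. Its carbonyl carbon is bonded directly to N4 on both sides, so the group sits on an atom that gains a new bond. On the right-hand side, N4 is a ring atom next to C2 and N8. The part that actually differs, methoxy in one member and trifluoromethyl in the other, lies one atom further off, on that carbonyl carbon.

Only the kind of energy changes; level and medium stay B3LYP-D3(BJ)/def2-SVP and the gas phase; neither kind of energy has structures of its own: structures and harmonic frequencies are those of B3LYP-D3(BJ)/def2-SVP; lower means more negative or less positive, and a lower member is named only where the two differ by more than 1.0 kcal/mol; either member's reaction energy is a difference between the separate, relaxed molecules of the two sides: right-hand side less left-hand side; free energy is meant at 298.15 K, with each molecule as an ideal gas at 1 atm; two molecules end as one in both reactions: translation and rotation are given up for vibration, a loss of entropy that the free energy counts and the electronic energy does not.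

The methoxycarbonyl member's reaction energy in electronic energy amounts to -40.7 kcal/mol, the trifluoroacetyl member's to -43.7 kcal/mol, so that the trifluoroacetyl member lies 3.0 kcal/mol lower.

Taken in free energy, the reaction energy is -22.9 kcal/mol in the methoxycarbonyl member's case and -24.4 kcal/mol in the trifluoroacetyl member's: the trifluoroacetyl member is lower in reaction energy by 1.5 kcal/mol.

On paper, the trifluoroacetyl member's reaction forwards and the methoxycarbonyl member's backwards add up to an exchange, whose energy is the trifluoroacetyl member's reaction energy less the methoxycarbonyl member's.

As the kind of energy changes, the methoxycarbonyl member's reaction energy shifts by +17.8 kcal/mol, the trifluoroacetyl member's by +19.3 kcal/mol: the difference goes from -3.0 kcal/mol to -1.5 kcal/mol, a change of 1.5 kcal/mol.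

For this class the count runs over 289 pairs, which draw on 214 reactions: the median shift of a reaction energy is 19.2 kcal/mol in size, the median change of a difference 0.6 kcal/mol; eight in ten differences change by 1.0 kcal/mol or less; of 224 pairs with a lower member in electronic energy, that member is still the lower in free energy in 208, the other one in none, and the call is too close in 16; this pair is part of that count.

Looking ahead to the next pair of this class, no correction is applied: the difference in electronic energy is taken over in free energy, and eight times out of ten that misses by 1.0 kcal/mol or less; in 208 of the 224 ranked pairs the lower member stays the same; the 0.6 kcal/mol of a difference compares with 19.2 kcal/mol for a reaction energy on its own: at least double; the 1.0 kcal/mol reflects how the differences scatter, not how accurate the harmonic treatment is.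

Carried over unchanged, this pair's difference would be off by 1.5 kcal/mol, outside the 1.0 kcal/mol allowed; the ranking is the same both times: the trifluoroacetyl member lies lower in electronic energy and in free energy.

How often such an estimate holds was counted on some computed cases of the class; for further cases it may hold less often.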